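`CC(C)(C)[CH:3]=[CH2:2].C[C:1](=[O:10])[O:6][OH:8]`

Student: How high is the barrier when oxygen passes from this peracid to this alkene, and what does the transition state look like?

Tutor: Let me begin with what a forecaster thought who saw only the drawn structures. The forecaster pictured a single transition state in which O8 adds across both alkene carbons. It reasoned that the peroxide bond would loosen while the hydroxyl hydrogen moved over to the carbonyl oxygen within the peracid. The forecaster argued that the tert-butyl group on C3 would push the incoming oxygen toward the terminal carbon, so that it expected O8 to come closer to C2. The peroxide bond was expected to be only partly broken at that point, stretched somewhat beyond its usual length. The forecaster judged that the new bonds would still be long while the changes toward product would already be in progress, so it expected a transition state in the middle of the path. For the barrier, the forecaster assumed that such an oxygen transfer to a simple alkyl alkene would need no great activation, and it thought that the alkyl group would make the alkene a somewhat better nucleophile and so take a bit off.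

Now the calculation, one item at a time. To fix names, partner A is `[CH2:2]=[CH:3]C(C)(C)C`, which bears C2 and C3, and partner B is `C[C:1](=[O:10])[O:6][OH:8]`, which bears C1, H8, O6, O8 and O10. The whole change reads `CC(C)(C)[CH:3]=[CH2:2].C[C:1](=[O:10])[O:6][OH:8]>>CC(C)(C)[C@@H:3]1[CH2:2][O:8]1.C[C:1]([OH:10])=[O:6]`. From the drawing alone, C2-O8 and C3-O8 form, H8-O10 forms, and O8-H8 and O8-O6 break. The three-membered ring of the product holds two carbons and one oxygen.

Take the geometry of the saddle point to begin with, starting at the terminal carbon. The optimised structure has a C2-O8 distance of 2.01 Å at the transition state, and the forecast of 2.02 Å for C2-O8 came out 0.01 Å too long, which counts as a hit. For the two carbon-oxygen contacts side by side, C2-O8 at the transition state, 2.01 Å, is shorter than C3-O8, 2.15 Å. Both end as ring bonds, with a C2-O8 distance of 1.43 Å at the product end of the path and a C3-O8 distance of 1.43 Å.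

Next, the peroxide bond. It starts with an O8-O6 distance of 1.43 Å at the reactant end of the path and shows an O8-O6 distance of 1.85 Å at the transition state. On this bond, the forecast of 1.85 Å for O8-O6 came out exactly right, which counts as a hit.

The hydrogen is the remaining mover. In the calculation, O8-H8 at the transition state, 1.01 Å, is shorter than H8-O10, 1.63 Å. As for the sequence, along the path O8-O6 changes before O8-H8, and along the path H8-O10 and O8-H8 change together.

How far has each bond come in terms of bond order? A convention is needed here: charges are IAO charges and bond orders are Wiberg bond orders in the IAO basis, at B3LYP-D3(BJ)/def2-SVP. For the peroxide bond, O8-O6 has covered 48% of the way to its product bond order at the transition state. For the terminal carbon, C2-O8 has covered 37% of the way to its product bond order, and for its neighbour, C3-O8 has covered 29% of the way to its product bond order. On the hydrogen's side, H8-O10 has covered 14% of the way to its product bond order, while O8-H8 has covered 9% of the way to its product bond order. Over all of these, the several forming and breaking bonds have made 27% of their change in bond order on average. That brings us to where the saddle point lies on the path: the blind forecast that the transition state would be central does not hold: the saddle point is early.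

Electrons move between the two molecules as well. By the saddle point, partner A has given up 0.33 e of charge at the transition state. The frontier orbitals can be set beside this: the gap from the HOMO of partner B to the LUMO of partner A at B3LYP-D3(BJ)/def2-SVP, 8.2 eV, is larger than the gap from the HOMO of partner A to the LUMO of partner B at B3LYP-D3(BJ)/def2-SVP, 6.6 eV. On O6 the calculation shows a charge of -0.16 e on O6 at the reactant end of the path and a charge of -0.34 e on O6 at the transition state.

Now your question about the height. The convention for the energies comes beforehand: the level is ωB97M-V/def2-TZVP//B3LYP-D3(BJ)/def2-SVP in the gas phase and the energies are given in electronic energy, unless something else is named; a barrier is counted from the complex of the two partners. Between the ends of the path the calculation finds a -53.0 kcal/mol reaction energy in electronic energy between the minima at the two ends of the path at ωB97M-V/def2-TZVP//B3LYP-D3(BJ)/def2-SVP in the gas phase. The functional matters for the climb. One of the small-basis hybrids yields an 18.3 kcal/mol barrier in electronic energy above the complex of the two partners at B3LYP-D3(BJ)/def2-SVP in the gas phase. A range-separated functional with the triple-zeta basis yields a 26.6 kcal/mol barrier in electronic energy above the complex of the two partners at ωB97X-D/def2-TZVP//B3LYP-D3(BJ)/def2-SVP in the gas phase. The reference value of this answer is a 27.6 kcal/mol barrier in electronic energy above the complex of the two partners at ωB97M-V/def2-TZVP//B3LYP-D3(BJ)/def2-SVP in the gas phase. The blind forecast of 17.0 kcal/mol for the barrier in electronic energy above the complex of the two partners at ωB97M-V/def2-TZVP//B3LYP-D3(BJ)/def2-SVP in the gas phase came out 10.6 kcal/mol too low.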